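`F[C:8]F.CO[C:3]1=[CH:1]CCC1=O`

Take the two reactions and cover everything but one group: on C3 one member carries methoxy, the other methyl. All else is identical. Here is the methoxy member, `F[C:8]F.CO[C:3]1=[CH:1]CCC1=O>>CO[C@@:3]12C(=O)CC[C@@H:1]1[C:8]2(F)F`, and here the methyl member, `F[C:8]F.C[C:3]1=[CH:1]CCC1=O>>C[C@:3]12C(=O)CC[C@H:1]1[C:8]2(F)F`.

You can read the rest off the drawings. The starting ketone is a five-membered ring. Its carbonyl carbon is bonded to C3, and the ring double bond runs between C3 and C1. The partner is a single carbon, C8, carrying two fluorines. C8-C3 and C8-C1 form, and C3-C1 drops to a single bond. Where does the changed group sit? Directly on C3, an atom that gains a bond. Its neighbour C1 gains one as well.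

So what will you ask? What happens to the barrier? What happens at the bond to C3, and what at the other one? What charge do the reacting atoms carry?

Energies come in here, with one convention. Unless something else is named, an energy here is an electronic energy at ωB97M-V/def2-TZVP on geometries from B3LYP-D3(BJ)/def2-SVP in the gas phase and a barrier is counted from the separated molecules. What happens to the barrier, then? In the calculation, from the methyl member to the methoxy member the barrier in electronic energy above the separated molecules at ωB97M-V/def2-TZVP//B3LYP-D3(BJ)/def2-SVP in the gas phase goes down by 1.3 kcal/mol, from 8.1 kcal/mol to 6.8 kcal/mol. You can also read the pair with the functional that made the geometries: the barrier in electronic energy above the separated molecules at B3LYP-D3(BJ)/def2-SVP in the gas phase for the methoxy member, -2.0 kcal/mol, is lower than that for the methyl member, -0.3 kcal/mol.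

Now put the two transition states beside each other. Bonds and charges need a convention of their own: the bond orders are of Wiberg's kind, in the IAO basis and the charges are IAO charges, at B3LYP-D3(BJ)/def2-SVP. Where do the two structures stand on the path? The transition state is early in both members.

Start with the bond to the atom that carries the group. How long is C8-C3 in each member? C8-C3 at the transition state of the methoxy member, 2.61 Å, is longer than that bond at the transition state of the methyl member, 2.56 Å. Then go to C8-C1, on the neighbouring ring carbon. What do you find there? C8-C1 at the transition state of the methyl member, 2.00 Å, is shorter than that bond at the transition state of the methoxy member, 2.05 Å.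

Now stay inside one structure at a time. Take the methoxy member: C8-C1 at the transition state of the methoxy member, 2.05 Å, is shorter than C8-C3, 2.61 Å, and C8-C1 is further along than C8-C3 at the transition state of the methoxy member. Then take the methyl member: C8-C3 at the transition state of the methyl member, 2.56 Å, is longer than C8-C1, 2.00 Å.

Where does each step end? The reaction energy in electronic energy between the separate, relaxed molecules of the two sides at ωB97M-V/def2-TZVP//B3LYP-D3(BJ)/def2-SVP in the gas phase for the methoxy member, -40.6 kcal/mol, is higher than that for the methyl member, -45.1 kcal/mol.

Last come the charges, atom by atom. What sits on C8, the carbon coming in? The charge on C8 at the transition state of the methyl member, 0.33 e, is more positive than that at the transition state of the methoxy member, 0.30 e. And on C3, the carbon with the group? The charge on C3 at the transition state of the methoxy member, 0.16 e, is more positive than that at the transition state of the methyl member, -0.01 e. What about C1? The charge on C1 at the transition state of the methoxy member, -0.12 e, is more negative than that at the transition state of the methyl member, -0.08 e.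

How does the barrier in this pair stand beside the charge on C1?

In this pair the lower barrier in electronic energy above the separated molecules at ωB97M-V/def2-TZVP//B3LYP-D3(BJ)/def2-SVP in the gas phase goes with the more negative charge on C1 at the transition state.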